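`C[C@@H:2]1[CH2:3][C:7](c2c(F)c(F)c(F)c(F)c2F)=[N:4]1>>C/[CH:2]=[N:4]\[C:7](c1c(F)c(F)c(F)c(F)c1F)=[CH2:3]`

`CC(=O)[C:7]1=[N:4][C@H:2](C)[CH2:3]1>>CC(=O)[C:7](/[N:4]=[CH:2]\C)=[CH2:3]`

As drawn, from left to right, either reaction is a four-electron ring opening of a 1-azetine.

One group separates the two drawings: the group on C7. In the pentafluorophenyl member, C7 carries a benzene ring with fluorine on five of its carbons, and the sixth ring carbon is the one bonded to C7. In the acetyl member, C7 carries a ketone carbonyl carbon, which also bears a methyl group. The rest of the two starting materials is the same. Each is a four-membered ring of three carbons and one nitrogen, with a single carbon-nitrogen double bond in the ring. Going round the ring, C7 is double-bonded to N4, N4 is bonded to C2, C2 bears a methyl group and one hydrogen, and the methylene carbon C3 closes the ring back to C7.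

In both members C3-C2 breaks, and no new bond joins atoms that were apart. C3-C7 rises to a double bond, N4-C2 rises to a double bond, and C7-N4 drops to a single bond. The changed group sits on an atom that keeps all its neighbours: C7 is no end of C3-C2, but it is bonded to C3, which is. Each product is an open chain with a methylene end at C3, double-bonded to C7; C7 still holds its group and is singly bonded to N4, and N4 is double-bonded to C2, which keeps its methyl group.

Both members' barriers are counted from the reactant at its lowest located minimum; the energies in both media rest on the geometries optimised in the gas phase; no lower barrier is named where the two lie within 1.0 kcal/mol; all barriers here are electronic energies from one level, B3LYP-D3(BJ)/def2-SVP. In the gas phase one finds a barrier of 38.8 kcal/mol for the pentafluorophenyl member and of 37.6 kcal/mol for the acetyl member; the acetyl member's is the lower by 1.2 kcal/mol. The barriers in a conductor-like polarizable continuum model of acetonitrile are 39.1 kcal/mol for the pentafluorophenyl member and 37.3 kcal/mol for the acetyl member; the acetyl member's is the lower by 1.8 kcal/mol. With the change of medium the pentafluorophenyl member's barrier moves by +0.3 kcal/mol and the acetyl member's by -0.3 kcal/mol; taken as the acetyl member's barrier less the pentafluorophenyl member's, the gap is -1.2 kcal/mol in the gas phase and -1.8 kcal/mol in the conductor-like model of acetonitrile, a move of 0.6 kcal/mol. For the 399 pairs counted in this class, which 336 reactions make up, 0.4 kcal/mol is the median size of a barrier's move and 0.4 kcal/mol that of a gap's; eight of ten gaps move by 0.9 kcal/mol or less; the order that is called in the gas phase, in 266 pairs, stands in the conductor-like model of acetonitrile in 248, is turned round in none and is too close to call in 18; this pair is among those counted. Where a further pair of the class comes in, the gap in the conductor-like model of acetonitrile is estimated as the gap in the gas phase, plus or minus 0.9 kcal/mol in eight cases of ten; against a gap's 0.4 kcal/mol, a barrier's own median move is 0.4 kcal/mol: no more; these numbers leave aside how near the continuum model comes to the truth. Worked on this pair: a move of 0.6 kcal/mol, within the 0.9 kcal/mol that eight of ten keep; the order of the two holds, with the acetyl member the lower in the gas phase as in the conductor-like model of acetonitrile.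

How often such an estimate holds was counted on some computed cases of the class; for further cases it may hold less often.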